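How does `CO[C:5](=[CH2:8])[CH2:2][O:1][C:6](N(C)C)=[S:7]>>CO[C:5]([CH2:8][S:7][C:6](N(C)C)=[O:1])=[CH2:2]` run, bond by bond, from the left side to the right?

Let us start with the drawing. C5 carries a methoxy group and a double bond to the methylene end C8. Its other neighbour is C2, a methylene carbon bound to O1. O1 in turn is bound to C6, which carries a dimethylamino group and a double bond to S7. So the methoxy group sits on the central carbon of the alkene, and the dimethylamino group sits on the carbon between O1 and S7.

Now compare the two sides. The new bond S7-C8 forms, and O1-C2 breaks. Around them the double bonds shift: C6-O1 rises to a double bond, S7-C6 drops to a single bond, C2-C5 rises to a double bond, and C5-C8 drops to a single bond.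

As drawn, from left to right, this step is a concerted [3,3] rearrangement of an O-allylic thiono compound to the S-allylic thiolo compound.

The blind forecaster reasoned that trading a carbon-sulfur double bond for a carbon-oxygen double bond would leave the product much lower in energy, so the transition state should come early. It reasoned that sulfur would bond at long range, and that O1-C2 would stretch before S7-C8 had developed much. The forecaster judged that the step would run in a single stage. It argued that the methoxy and dimethylamino groups would help the attack by sulfur, and it assumed that breaking a single bond would still have to be paid for.

For the numbers, energies are given in electronic energy at B3LYP-D3(BJ)/def2-SVP in the gas phase, unless something else is named, and a barrier is counted from the minimum at the reactant end of the path. Also, the bond orders are of Wiberg's kind, in the IAO basis.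

Look at S7-C8 and O1-C2: at 3% of the stretch of the path in which the bonds change the electronic energy at B3LYP-D3(BJ)/def2-SVP in the gas phase is 20.4 kcal/mol above the minimum at the reactant end of the path, with S7-C8 at 2.81 Å (bond order 0.05), O1-C2 at 1.54 Å (0.83).

Where does the transition state lie? The transition state comes at 36% of the stretch of the path in which the bonds change. The blind forecast that the transition state would be early does not hold: the two forming and breaking bonds have made 44% of their change in bond order at the transition state, on average: by that measure (under 40% early, over 60% late) it is central; where it lies on the way, in per cent of the stretch, is another measure.

How high is the climb to it? The calculation gives a barrier of 37.9 kcal/mol in electronic energy above the minimum at the reactant end of the path at ωB97M-V/def2-TZVP//B3LYP-D3(BJ)/def2-SVP in the gas phase. Beside it stands a barrier of 31.8 kcal/mol in electronic energy above the minimum at the reactant end of the path at B3LYP-D3(BJ)/def2-SVP in the gas phase. The blind forecast of 24.0 kcal/mol for the barrier in electronic energy above the minimum at the reactant end of the path at B3LYP-D3(BJ)/def2-SVP in the gas phase came out 7.8 kcal/mol too low.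

Do the two bonds change together or one after the other? The blind forecast that O1-C2 would change before S7-C8 along the path holds: along the path S7-C8 lags behind O1-C2. In numbers, O1-C2 reaches half of its change at 31% of the stretch of the path in which the bonds change, and S7-C8 reaches half of its change at 52% of that stretch.

How many stages does the path have? The blind forecast that the path would run in one stage holds: the path has a single stage.

Come back to S7-C8 and O1-C2 once more: at 100% of the stretch of the path in which the bonds change the electronic energy at B3LYP-D3(BJ)/def2-SVP in the gas phase is 9.4 kcal/mol above the minimum at the reactant end of the path, with S7-C8 at 1.98 Å (bond order 0.89), O1-C2 at 2.57 Å (0.02).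

The point at 100% of that stretch is not the path's end: its energy stands 11.1 kcal/mol above the minimum at the product end of the path. The calculation finds a reaction energy in electronic energy between the minima at the two ends of the path at B3LYP-D3(BJ)/def2-SVP in the gas phase that comes to -1.7 kcal/mol. This step's numbers are for its chair transition state.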